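The question: for the step `C(=O)(C)/C(=C\[c:13]1[c:8](-c2ccccc2)[n:10][n:6][c:2]([O:5][CH2:11][CH:3]=[CH2:7])[cH:9]1)C(=O)OC>>[CH2:11]=[CH:3][CH2:7][C@@H:9]1[C:2]([N:6]=[N:10][C:8](=[C:13]1/C=C(/C(OC)=O)C(C)=O)c1ccccc1)=[O:5]`, how high is the barrier and how long are C7-C9 and C11-O5 in the transition structure?

The forecaster pictured a concerted shift with C7 attacking C9 and C11-O5 breaking. The drawing shows the Claisen rearrangement of an allyl aryl ether. As drawn, O5 joins C2 of the pyridazine ring to the allyl group through C11. C7 is the terminal alkene carbon of that allyl group, and C9 is the ring carbon beside C2 that bears a hydrogen. C13 carries the alkene with the ketone and ester groups, and C8 carries the phenyl group. In the product C7-C9 is a new bond, C11-O5 is lost, the allyl double bond has moved from C7-C3 to C3-C11, the ring has localised double bonds at N10-N6 and C13-C8, and O5 is a carbonyl oxygen on C2.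

The forecaster expected the product to be a poor one. It reasoned that the ring would give up its stabilisation and that a nitrogen-nitrogen double bond beside a carbonyl would be an unstable arrangement. The forecaster judged C9 a weak nucleophile because of the two ring nitrogens and the neighbouring alkylidene unit. It thought the vinyl group at C13 would help a little by staying conjugated with the new diene. The forecaster argued that the pyridazinyl oxygen should be a reasonably good leaving fragment. It reasoned that this should favour a dissociative transition state with both partial bonds long. For the barrier, the forecaster reasoned from simple allyl phenyl ethers. It argued that the less stabilised diazine ring should roughly offset the poorer product. The forecaster expected C11-O5 to be stretched and C7-C9 to be the longer of the two partial bonds.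

Both energies and geometries are those of OrbMol v2, a neural network potential. Barriers start from the path's first minimum, as gas-phase electronic energy. For the barrier itself the computation gives a barrier that comes to 44.1 kcal/mol. The blind guess of 37.0 kcal/mol for the barrier ended up 7.1 kcal/mol too low. Next comes a reaction energy that comes to 16.9 kcal/mol between the two end minima. The path began from one initial conformer.

Now the bonds. The Wiberg bond orders stem from GFN2-xTB. In the allyl unit the saddle point shows a C3-C11 bond order of 1.51 at the saddle point and a C7-C3 bond order of 1.43. Around C2 the computation shows an O5-C2 bond order of 1.48 and a C2-N6 bond order of 1.15. Around C13 the ring shows a C9-C13 bond order of 1.23 and a C13-C8 bond order of 1.45. On the nitrogen side stand a C8-N10 bond order of 1.25 and an N10-N6 bond order of 1.59. The bond that forms and the bond that breaks carry a C7-C9 bond order of 0.36 and a C11-O5 bond order of 0.28.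

That leaves the two lengths of the question. The bond to O5 appears as C11-O5 at 1.44 Å at the reactant end and as C11-O5 at 2.12 Å in the transition state. The forecast of 2.13 Å for C11-O5 lay 0.01 Å too long. The new bond appears as C7-C9 at 1.55 Å at the product end and as C7-C9 at 2.14 Å at the transition state. The forecast of 2.25 Å for C7-C9 came out 0.11 Å too long. The potential approximates ωB97M-V with def2-TZVPD. To agree with DFT on like steps, the energy of the saddle point was lowered by three tenths of a kcal/mol.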